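`[H]/N=[C:4]1/[C:5](C)=[C:7](N)[CH:6]1C`

Look at the ring of atoms in which the bonds change: C4, C5, C7 and C6. In the reactant `[H]/N=[C:4]1/[C:5](C)=[C:7](N)[CH:6]1C` these carbons make up a cyclobutene ring as drawn. C4 carries the imine nitrogen outside the ring, C5 a methyl group, C7 the amino group, and C6 a hydrogen and a methyl group. What happens to this ring? One bond breaks, C6-C4, and the chain `C[C:5](/[C:7](N)=[CH:6]/C)=[C:4]=N` is what remains. Read the other bonds off the two drawings. C6-C7 rises to a double bond. C7-C5 drops to a single bond. C4-C5 rises to a double bond, and C4 then holds two double bonds, one to C5 and one to nitrogen. At the saddle point the reacting atoms form a ring of four atoms.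

Where do the structures come from? The saddle point and the minima on both sides of it were optimised at B3LYP-D3(BJ)/def2-SVP in the gas phase; each other level is a single point on those structures. Before any energy you need the convention: barriers are counted from the minimum at the reactant end of the path; unless something else is named they are given in electronic energy, in the gas phase, at B3LYP-D3(BJ)/def2-SVP.

Now the questions. How high is the barrier for opening this ring? And what does a different level do to that number when you keep the structures?

Take the shifts before the barriers. You begin by leaving out the dispersion term: going from B3LYP-D3(BJ)/def2-SVP to B3LYP/def2-SVP//B3LYP-D3(BJ)/def2-SVP, in electronic energy in the gas phase, moves the barrier, counted from the minimum at the reactant end of the path, by 0.4 kcal/mol, which counts as about the same. Then you turn to the remaining level: going from B3LYP-D3(BJ)/def2-SVP to ωB97M-V/def2-TZVP//B3LYP-D3(BJ)/def2-SVP, in electronic energy in the gas phase, raises the barrier, counted from the minimum at the reactant end of the path, by 4.0 kcal/mol.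

And the barriers themselves, in the same order of levels? For the geometry's own level the calculation finds a 30.4 kcal/mol barrier in electronic energy above the minimum at the reactant end of the path at B3LYP-D3(BJ)/def2-SVP in the gas phase. Next comes a 30.7 kcal/mol barrier in electronic energy above the minimum at the reactant end of the path at B3LYP/def2-SVP//B3LYP-D3(BJ)/def2-SVP in the gas phase. The remaining single point yields a 34.3 kcal/mol barrier in electronic energy above the minimum at the reactant end of the path at ωB97M-V/def2-TZVP//B3LYP-D3(BJ)/def2-SVP in the gas phase.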